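In `N[NH:7][CH:9]=O.[H]/N=[CH:6]\N>>[H]/N=[C:6](\N)[CH:9]=O.N[NH2:7]`, the formyl carbon C9 carries a doubly bonded oxygen and a hydrogen and is attached to N7, and N7 in turn bears a hydrogen and an amino group; in the other molecule, C6 carries H6, an amino group and a doubly bonded imino nitrogen. In this step a carbon-carbon bond forms, a hydrogen-nitrogen bond forms, a carbon-hydrogen bond breaks and a carbon-nitrogen bond breaks; the steps of its class, steps that start from two molecules, taken from a public data set and computed anew, all share this pattern of bonds between the same elements. In the steps of one class the same bonds change and the same ones share an atom; the members have at most 10 non-hydrogen atoms. The molecule `N[NH:7][CH:9]=O` is formohydrazide: a formyl group sits on one nitrogen of a hydrazine unit, and N7-C9 is its amide bond. The other molecule, `[H]/N=[CH:6]\N`, is formamidine, in which C6 is the single carbon between two nitrogens. The formyl group passes from N7 to C6 and H6 passes from C6 to N7 in the same step. At the saddle point the reacting atoms C6, H6, N7 and C9 form a ring of four atoms. The new C9-C6 bond gives `[H]/N=[C:6](\N)[CH:9]=O`, in which C6 bears the formyl group in place of H6; the new N7-H6 bond gives hydrazine, `N[NH2:7]`, in which N7 bears the former H6 in place of the formyl group. Counted from the separated molecules: electronic energies, gas phase, geometries from B3LYP-D3(BJ)/def2-SVP throughout. +3.5 kcal/mol: by so much this step's barrier moves from B3LYP-D3(BJ)/def2-SVP, 62.4 kcal/mol, to ωB97M-V/def2-TZVP, 65.9 kcal/mol. Its class, 130 steps computed alike, has a median of +4.6 kcal/mol for that change, with eight of ten from +3.1 kcal/mol to +6.4 kcal/mol: this step lies inside that span. For a next step computed alike expect the barrier at ωB97M-V/def2-TZVP within 1.8 kcal/mol of its barrier at B3LYP-D3(BJ)/def2-SVP plus the class's median: the sum lay that near in eight of ten or more of the steps counted. With nothing added this step's barriers at B3LYP-D3(BJ)/def2-SVP and at ωB97M-V/def2-TZVP lie 3.5 kcal/mol apart; with the median added the sum reads 67.0 kcal/mol and misses by 1.1 kcal/mol: within the allowance. The 130 steps counted include this step.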